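Which bonds have to be made and broken in `CC[C:2]#[N+:1][N-:3][C:7](C)=[C:9](C)[CH3:8]>>CC/[CH:2]=[N:1]/[N:3]=[C:7](/C)[C:9](C)=[CH2:8]`? The step drawn here, read from left to right, is a [1,6] shift of hydrogen from a methyl group, cis to the dipole on the far carbon of the vinyl group, to the nitrile carbon of an N-vinyl nitrile imine, giving an azine. This shift is one of two rival steps of this nitrile imine, and this calculation does not show it to beat the other, ring closure to a 4H-pyrazole. You can answer from the labels: H8-C2 forms, H8-C8 breaks, and H8 passes from C8 to C2. What is the reactant? In `CC[C:2]#[N+:1][N-:3][C:7](C)=[C:9](C)[CH3:8]` the chain runs from C2 through N1 and N3 to C7, then C9, then C8. C2 carries an ethyl group and a triple bond to N1. N1 bears the formal positive charge and N3 the formal negative charge. C7 carries a methyl group and a double bond to C9, and C9 carries a methyl group as well as C8, the methyl carbon that gives up H8. And the product? In `[CH2:8]=[C:9](C)/[C:7](C)=[N:3]\[N:1]=[CH:2]\CC` the formal charges are gone, and C2 holds the former H8, its ethyl group and a double bond to N1. What happens along the chain? C7-N3 rises to a double bond, C9-C7 drops to a single bond, and C8-C9 rises to a double bond, with C8 now a methylene end. N1-C2, drawn triple in the reactant, is drawn double in the product.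

The geometries are those optimised in the gas phase, and a solvent model enters by single-point energies on them; every barrier here is an electronic energy at B3LYP-D3(BJ)/def2-SVP; each barrier stands above the reactant at its lowest located minimum. The barrier of this step is 24.1 kcal/mol in the gas phase, 23.6 kcal/mol in a conductor-like polarizable continuum model of acetonitrile: a change of -0.5 kcal/mol. In the class as counted, 99 steps, the median shift of the barrier is -0.7 kcal/mol; eight of ten lie between -1.1 kcal/mol and -0.3 kcal/mol; this step, itself counted, lies within that span. When a further step of the class is taken up, to get the barrier in the conductor-like model of acetonitrile, take 0.7 kcal/mol off the one in the gas phase, plus or minus 0.4 kcal/mol, the farthest that the span runs from its median; the margin is on the shift alone, not on how true the continuum model is; the margin of this class is larger than half of its median shift (0.4 kcal/mol against 0.7 kcal/mol): in eight of ten counted steps the barrier shifts the same way, by -1.1 kcal/mol at one end and -0.3 kcal/mol at the other, so the class gives the direction and not the size. On the present step 24.1 kcal/mol less 0.7 kcal/mol comes out at 23.4 kcal/mol; computed in the conductor-like model of acetonitrile, the barrier is 23.6 kcal/mol; the two lie 0.2 kcal/mol apart, inside the margin; without the 0.7 kcal/mol of the rule the gap is 0.5 kcal/mol.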